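Reacting atoms first. In `CC(=O)/[CH:3]=[N+:9](\C)[CH2-:5]`, C3 carries an acetyl group and one hydrogen, C5 is a methylene end with the formal negative charge, and N9 between them has a methyl group and the formal positive charge. In `N#C/[CH:1]=[CH:2]\C#N`, C1 and C2 each carry one cyano group and one hydrogen, and the two cyano groups are drawn cis across their double bond. The whole step as drawn: `CC(=O)/[CH:3]=[N+:9](\C)[CH2-:5].N#C/[CH:1]=[CH:2]\C#N>>CC(=O)[C@@H:3]1[N:9](C)[CH2:5][C@H:2](C#N)[C@@H:1]1C#N`. As drawn, from left to right, this step is a 1,3-dipolar cycloaddition of an azomethine ylide to an alkene.

The left side is two molecules: the open-chain ylide and an alkene with two nitriles. The right side is one molecule, `CC(=O)[C@@H:3]1[N:9](C)[CH2:5][C@H:2](C#N)[C@@H:1]1C#N`, a five-membered ring with one nitrogen in it. Two bonds are new on the product side. C3-C1 links the acetyl-bearing end of the ylide to one cyano-bearing carbon, and C5-C2 links its methylene end to the other. C1-C2 drops to a single bond. The double bond between C3 and N9 is gone as well, and that pair is drawn singly bonded in the product. Neither N9 nor C5 has a formal charge on the right. C3, C1 and C2 are drawn as stereocentres there.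

Both levels are run on one set of geometries, from B3LYP-D3(BJ)/def2-SVP; by reaction energy is meant the difference between the separate, relaxed molecules of the two sides; electronic energies in the gas phase are used throughout. For this step the calculation gives a reaction energy of -39.4 kcal/mol at B3LYP/def2-SVP and of -49.5 kcal/mol at B3LYP-D3(BJ)/def2-SVP, a shift of -10.1 kcal/mol. Within the class, over 449 counted steps, the shift has its median at -8.0 kcal/mol; -9.3 kcal/mol to -6.5 kcal/mol holds eight of ten; this step, one of those counted, lies under that span. Given a further step of the class, take 8.0 kcal/mol off the value at B3LYP/def2-SVP, and the result estimates that step's reaction energy at B3LYP-D3(BJ)/def2-SVP, allowing 1.5 kcal/mol (how far that span reaches from its median); it is the shift's spread that the margin measures: how near either level comes to the true value is another matter. On this step: -39.4 kcal/mol less 8.0 kcal/mol gives -47.4 kcal/mol, against -49.5 kcal/mol at B3LYP-D3(BJ)/def2-SVP; the two values lie 2.1 kcal/mol apart, outside the margin. This step's reaction energy is better taken from ωB97M-V/def2-TZVP, which on the same geometries gives -59.2 kcal/mol.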